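`COc1ccc([C:1]#[N+:5][O-:8])cc1.FC(F)(F)[C:7]#[CH:3]`

Five atoms form the ring in which the bonds change: C1, N5 and O8 from the one molecule, C7 and C3 from the other. Trust nothing about them until the drawing is on the table: `COc1ccc([C:1]#[N+:5][O-:8])cc1.FC(F)(F)[C:7]#[CH:3]>>COc1ccc(-[c:1]2[n:5][o:8][cH:3][c:7]2C(F)(F)F)cc1`. The step drawn here, read from left to right, is a 1,3-dipolar cycloaddition of a nitrile oxide to an alkyne.

Start with what the drawing itself can vouch for. In `COc1ccc([C:1]#[N+:5][O-:8])cc1`, C1 carries the methoxy-substituted benzene ring and is triple-bonded to N5; N5 bears the formal positive charge and O8, bonded to N5, the formal negative one. In `[CH:3]#[C:7]C(F)(F)F`, C7 carries the trifluoromethyl group, C3 carries the hydrogen, and a triple bond joins the two. Which atom meets which? The product `COc1ccc(-[c:1]2[n:5][o:8][cH:3][c:7]2C(F)(F)F)cc1` settles that by its connections: C1 is bonded to C7, and O8 is bonded to C3. Two bonds form: C1-C7 and O8-C3. No bond breaks in the drawing: N5 stays bonded to C1 and to O8, and C7 stays bonded to C3. C1, N5, O8, C3 and C7 stand in one ring of the drawn product, with the benzene ring on C1, the trifluoromethyl group on C7 and the hydrogen on C3.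

A drawing carries no energies and no distances, and a sceptic asks for both, with the terms fixed in advance. The level is B3LYP-D3(BJ)/def2-SVP in the gas phase, the energies are given in electronic energy and a barrier is counted from the complex of the two partners, unless something else is named. Bond orders are Wiberg bond orders in the IAO basis.

What separates C1 from C7, and O8 from C3, at the opening point of the path? Once 3% of the stretch of the path in which the bonds change lies behind, the electronic energy at B3LYP-D3(BJ)/def2-SVP in the gas phase has come to 10.0 kcal/mol above the complex of the two partners; C1-C7 measures 2.59 Å (bond order 0.06), O8-C3 measures 2.43 Å (0.08).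

Where does the transition state lie? The transition state is reached at 28% of the stretch of the path in which the bonds change.

How high does that saddle point stand? The calculation finds a 14.2 kcal/mol barrier at B3LYP-D3(BJ)/def2-SVP in the gas phase, in electronic energy, above the complex of the two partners. Beside it stands a 16.0 kcal/mol barrier at ωB97M-V/def2-TZVP//B3LYP-D3(BJ)/def2-SVP in the gas phase, in electronic energy, above the complex of the two partners.

Is that transition state early or late, and by which yardstick? Early or late is judged here by the bond orders: on average the two forming bonds have come 19% of their way at the transition state (early under 40%, late over 60%), which makes it early; the place on the way, in per cent of the stretch, is a second measure. Along the path the bonds change in one stage.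

And what do C1-C7 and O8-C3 measure at a point beyond the transition state? Once 74% of the stretch of the path in which the bonds change lies behind, the electronic energy at B3LYP-D3(BJ)/def2-SVP in the gas phase has come to 22.4 kcal/mol below the complex of the two partners; C1-C7 measures 1.76 Å (bond order 0.88), O8-C3 measures 1.71 Å (0.83). From the point at 74% of that stretch the energy has 55.3 kcal/mol yet to fall to the minimum at the product end of the path. The step as drawn carries a -77.7 kcal/mol reaction energy at B3LYP-D3(BJ)/def2-SVP in the gas phase, in electronic energy, between the minima at the two ends of the path.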